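`CCC[C:1]#[C:5][CH2:7][O:9][S:6]C(C)(C)C`

A propyl chain sits on C1 and a tert-butyl group on S6 in the step drawn as `CCC[C:1]#[C:5][CH2:7][O:9][S:6]C(C)(C)C>>CCC[C:1](=[C:5]=[CH2:7])[S@:6](C(C)(C)C)=[O:9]`. As drawn, from left to right, this step is a [2,3]-sigmatropic rearrangement of a propargylic sulfenate to an allenyl sulfoxide. In the reactant, C1 and C5 are the two carbons of the triple bond, and C5 carries the methylene carbon C7. C7 is bonded to O9, and O9 to S6, which has the tert-butyl group as its other substituent. C1 and S6 stand at the two ends of this chain of five atoms. C1-S6 forms, joining those ends, and C7-O9 breaks. At the transition state the reacting atoms form a ring of five atoms. C5-C7 rises to a double bond, O9-S6 rises to a double bond, and C1-C5 drops to a double bond. What is new in the product `[CH2:7]=[C:5]=[C:1](CCC)[S@@:6](=[O:9])C(C)(C)C` is an allene running from C1 through C5 to the terminal methylene C7, and a sulfoxide at S6, which is drawn with a defined configuration and bears C1, the tert-butyl group and O9. Barriers from the reactant at its lowest located minimum, in electronic energy, in the gas phase, on geometries optimised at B3LYP-D3(BJ)/def2-SVP. This step's barrier is 22.4 kcal/mol at B3LYP-D3(BJ)/def2-SVP and 23.7 kcal/mol at ωB97M-V/def2-TZVP: it moves by +1.3 kcal/mol. The moves of 138 steps computed alike in its class have the median +1.5 kcal/mol; between -0.5 kcal/mol and +4.0 kcal/mol fall eight of ten moves: this step lies inside that span. The class moves by +1.5 kcal/mol in the median, by less than its allowance; on a single step the median may help or not; for a next step of this class computed alike, add the class's median to its barrier at B3LYP-D3(BJ)/def2-SVP and allow 2.5 kcal/mol either way for the barrier at ωB97M-V/def2-TZVP: of the steps counted, eight of ten or more bear that out. Before anything is added, this step's two barriers stand 1.3 kcal/mol apart; after the median is added the sum, 23.9 kcal/mol, stands 0.2 kcal/mol away, within the allowance. This step does not belong to the 138 steps counted.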